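What actually sits on the atoms that react? The step as drawn is `Clc1cccc([N:9]=[N+:7]=[N-:8])c1.C/[CH:4]=[CH:5]\C=O>>C[C@H:4]1[N:9](c2cccc(Cl)c2)[N:7]=[N:8][C@H:5]1C=O`. N9 is the azide nitrogen that carries the benzene ring, with its chlorine in the meta position; N7 is the middle nitrogen with the formal plus charge, and N8 is the terminal one with the formal minus charge. On the alkene, C4 bears a methyl group and C5 bears a carbonyl group. As drawn, from left to right, this step is a 1,3-dipolar cycloaddition of an azide to an alkene. In the product a ring of five atoms has closed: N9-C4 and N8-C5 are the two new bonds, while C4-C5 drops to a single bond and N9-N7 drops to a single bond. The saddle point between the two ends is s-cis: the oxygen of the carbonyl group on C5 stands on the same side of its bond to C5 as the double bond C4-C5.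

A drawing carries no energy. What has to be known? How high is that saddle point, counted from where, by which method, and does a medium move it?

The terms have to be fixed ahead of any number: energies are given in electronic energy at ωB97M-V/def2-TZVP//B3LYP-D3(BJ)/def2-SVP in the gas phase and a barrier is counted from the separated molecules, unless something else is named. On that footing the step meets a barrier that comes to 16.6 kcal/mol above the separated molecules, in electronic energy at ωB97M-V/def2-TZVP//B3LYP-D3(BJ)/def2-SVP in the gas phase.

A sceptic asks next where that count starts. The two partners also form a complex, and this minimum at the reactant end of the path is a starting point of its own. Taken from that complex, the same saddle point carries a barrier that comes to 22.6 kcal/mol above the complex of the two partners, in electronic energy at ωB97M-V/def2-TZVP//B3LYP-D3(BJ)/def2-SVP in the gas phase. How far apart do the two zeros lie at the level of the geometries themselves? Counted from the complex of the two partners the barrier in electronic energy at B3LYP-D3(BJ)/def2-SVP in the gas phase is 7.9 kcal/mol higher than counted from the separated molecules. Keep basis-set superposition in mind: with a double-zeta basis, partners that sit close use each other's basis functions, so the complex and the saddle point both come out a few kcal/mol too low relative to the separated molecules.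

Does the number stay put when the method changes on the very same structures? Side by side, the barrier in electronic energy above the separated molecules in the gas phase, always with the saddle point and the minima on both sides as optimised at B3LYP-D3(BJ)/def2-SVP, comes to 11.2 kcal/mol at B3LYP-D3(BJ)/def2-SVP, 18.0 kcal/mol at B3LYP/6-31G(d), 14.8 kcal/mol at B3LYP-D3(BJ)/def2-TZVP and 16.6 kcal/mol at ωB97M-V/def2-TZVP. Held against the geometry's own level, in electronic energy in the gas phase, the change from B3LYP-D3(BJ)/def2-SVP to B3LYP/6-31G(d)//B3LYP-D3(BJ)/def2-SVP raises the barrier, counted from the separated molecules, by 6.8 kcal/mol. Likewise, in electronic energy in the gas phase, the change from B3LYP-D3(BJ)/def2-SVP to B3LYP-D3(BJ)/def2-TZVP//B3LYP-D3(BJ)/def2-SVP raises the barrier, counted from the separated molecules, by 3.6 kcal/mol.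

One question remains: does a surrounding continuum move the barrier? Four calculations address it. To begin with, the barrier, counted from the separated molecules, moves by 0.5 kcal/mol on the way from the gas phase into a conductor-like polarizable continuum model of acetonitrile, at B3LYP-D3(BJ)/def2-SVP, in electronic energy: the two values count as about the same. Next, the barrier, counted from the separated molecules, moves by 0.6 kcal/mol on the way from the gas phase into the SMD (solvation model based on density) continuum model of acetonitrile, at B3LYP-D3(BJ)/def2-SVP, in electronic energy: the two values count as about the same. Turning to the other solvent, the barrier, counted from the separated molecules, moves by 0.3 kcal/mol on the way from the gas phase into a conductor-like polarizable continuum model of toluene, at B3LYP-D3(BJ)/def2-SVP, in electronic energy: the two values count as about the same. Finally, the barrier, counted from the separated molecules, moves by 0.5 kcal/mol on the way from the gas phase into the SMD (solvation model based on density) continuum model of toluene, at B3LYP-D3(BJ)/def2-SVP, in electronic energy: the two values count as about the same.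

Where does the step lead? The step shows a reaction energy that comes to -21.9 kcal/mol between the minima at the two ends of the path, in electronic energy at ωB97M-V/def2-TZVP//B3LYP-D3(BJ)/def2-SVP in the gas phase. The path has a reaction energy that comes to -15.1 kcal/mol between the minima at the two ends of the path, in electronic energy at B3LYP-D3(BJ)/def2-SVP in the gas phase.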